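`Br[C:2]#[N+:5][O-:4].CC(C)(C)/[CH:3]=[CH:8]/[N+](=O)[O-]`

A bromine atom sits on C2, and the two alkene carbons C3 and C8 carry a tert-butyl group and a nitro group, one each. C2 belongs to bromonitrile oxide, `Br[C:2]#[N+:5][O-:4]`, an unbranched chain of bromine, C2, N5 and O4. In this molecule C2 is joined to N5 by a triple bond and N5 to O4 by a single bond; N5 bears the formal positive charge and O4 the formal negative charge. Bromine is the one substituent here. The partner is the nitroalkene `CC(C)(C)/[CH:3]=[CH:8]/[N+](=O)[O-]`. Its C3 bears one hydrogen and the tert-butyl group, attached through that group's quaternary carbon; its C8 bears one hydrogen and the nitro group, attached through the nitro nitrogen. The double bond C3-C8 is drawn (E), with the tert-butyl and nitro groups on opposite sides of it.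

Two bonds form in this step: C2-C3 joins the bromine-bearing carbon to the tert-butyl-bearing carbon, and O4-C8 joins the oxide oxygen to the nitro-bearing carbon. In the same step C3-C8 drops to a single bond and C2-N5 drops to a double bond. The product is `CC(C)(C)[C@@H:3]1[C:2](Br)=[N:5][O:4][C@H:8]1[N+](=O)[O-]`, a ring of five atoms in the sequence C2, C3, C8, O4, N5. Bromine remains on C2, which is doubly bonded to the ring nitrogen N5. The tert-butyl group remains on C3, between C2 and C8, and the nitro group remains on C8, the ring carbon bonded to O4. N5 and O4 carry no formal charge in the product, whereas the nitro group keeps its own pair of charges. As drawn, C3 and C8 are both stereocentres.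

For this reaction's class there is a card, counted over 37 reactions that we computed ourselves; as drawn, each is a 1,3-dipolar cycloaddition of a nitrile oxide to an alkene, and each has a path that joins its two ends; all of them pair a nitrile oxide with an (E)-1,2-disubstituted alkene, come from parent structures in which the group on the nitrile oxide's carbon and the (E) group on the beta carbon of the nitroalkene are varied, and have 13 to 16 non-hydrogen atoms in all. Energies are electronic energies at ωB97M-V/def2-TZVP//B3LYP-D3(BJ)/def2-SVP in the gas phase; a barrier counts from the separated molecules. From 8.7 kcal/mol to 14.1 kcal/mol run the middle eight tenths of the card's barriers; the median of all is 11.5 kcal/mol. The card's test on itself: each member is left out in turn and given the median of the others; the mean absolute error is 1.8 kcal/mol, and 65% of the estimates lie within two kcal/mol. This reaction's own estimate, made without it, is 11.5 kcal/mol. The barrier from the calculation itself is 11.6 kcal/mol. That lies inside the span of the card's middle eight tenths. At 0.1 kcal/mol too low, the estimate's miss is smaller than the card's mean error of 1.8 kcal/mol. At the saddle point, C2-C3: between 2.10 Å and 2.23 Å in eight of ten of the card's reactions, 2.18 Å by the card's estimate, 2.21 Å in the calculation; O4-C8: between 2.22 Å and 2.42 Å in eight of ten of the card's reactions, 2.31 Å by the card's estimate, 2.31 Å in the calculation. By how far its bonds have changed, this is an early transition state.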